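Let us put the step on the board: `[CH:7]#[N+:8][NH-:6].C/[CH:9]=[CH:4]\OC(F)(F)F>>C[C@@H:9]1[CH:7]=[N:8][NH:6][C@@H:4]1OC(F)(F)F`. On the left, C7 is one end of the three-atom chain and carries one hydrogen, N6 is the other end and also carries one hydrogen, and N8 stands between them. On the alkene, C9 carries a methyl group, C4 carries a trifluoromethoxy group through its oxygen, and the two groups stand cis across the double bond. We draw two new bonds: C7-C9 forms and N6-C4 forms. C9-C4 drops to a single bond. On the right we count a five-membered ring, with C7 doubly bonded to N8 and a hydrogen still on N6. The step drawn here, read from left to right, is a 1,3-dipolar cycloaddition of a nitrile imine to an alkene.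

What should we have anticipated from these drawings alone? The forecaster reasoned that the trifluoromethoxy group would neither strongly activate nor strongly deactivate the alkene. It thought the methyl group would be a mild donor. The forecaster expected the two substituents to add some cost in the approach. It reasoned that the parent nitrile imine would be very reactive. The forecaster expected a barrier somewhat above that of the simplest case. For the overall energy, the forecaster reasoned that two pi bonds would give way to two new sigma bonds. It expected the charge-separated character of the dipole to be relieved. The forecaster concluded that the step should be strongly exothermic.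

Now we settle our convention: unless the sentence names something else, read every energy as electronic energy at ωB97M-V/def2-TZVP on geometries from B3LYP-D3(BJ)/def2-SVP in the gas phase and every barrier as measured from the separated molecules. How high is the saddle point? The calculation gives a barrier that comes to 9.6 kcal/mol above the separated molecules, in electronic energy at ωB97M-V/def2-TZVP//B3LYP-D3(BJ)/def2-SVP in the gas phase. The blind forecast of 11.5 kcal/mol for the barrier in electronic energy above the separated molecules at ωB97M-V/def2-TZVP//B3LYP-D3(BJ)/def2-SVP in the gas phase came out 1.9 kcal/mol too high, which counts as a hit.

Let us take the other kinds of energy one at a time. Zero-point energy is the vibrational energy that a molecule keeps even in its lowest state. With that term included, we have a barrier that comes to 11.0 kcal/mol above the separated molecules, in electronic energy with zero-point energy at ωB97M-V/def2-TZVP//B3LYP-D3(BJ)/def2-SVP in the gas phase. Enthalpy comes next, as a barrier that comes to 10.2 kcal/mol above the separated molecules, in enthalpy at ωB97M-V/def2-TZVP//B3LYP-D3(BJ)/def2-SVP in the gas phase. For the free energy we write down a barrier that comes to 22.9 kcal/mol above the separated molecules, in free energy (harmonic, 1 atm) at ωB97M-V/def2-TZVP//B3LYP-D3(BJ)/def2-SVP in the gas phase. Treating the low modes gives a barrier that comes to 23.2 kcal/mol above the separated molecules, in free energy (low modes after Grimme, 1 atm) at ωB97M-V/def2-TZVP//B3LYP-D3(BJ)/def2-SVP in the gas phase. Then we turn to the standard state. The harmonic treatment there stands at a barrier that comes to 21.0 kcal/mol above the separated molecules, in free energy (harmonic, 1 M) at ωB97M-V/def2-TZVP//B3LYP-D3(BJ)/def2-SVP in the gas phase. The low-mode treatment stands at a barrier that comes to 21.3 kcal/mol above the separated molecules, in free energy (low modes after Grimme, 1 M) at ωB97M-V/def2-TZVP//B3LYP-D3(BJ)/def2-SVP in the gas phase.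

Now we move the zero to the point where the two molecules have already met. That count gives a barrier that comes to 13.4 kcal/mol above the complex of the two partners, in electronic energy at ωB97M-V/def2-TZVP//B3LYP-D3(BJ)/def2-SVP in the gas phase. The free-energy entry on this line of the board is a barrier that comes to 16.7 kcal/mol above the complex of the two partners, in free energy (harmonic, 1 M) at ωB97M-V/def2-TZVP//B3LYP-D3(BJ)/def2-SVP in the gas phase.

Where does the step lead? The path ends with a reaction energy of -68.6 kcal/mol between the minima at the two ends of the path, in electronic energy at ωB97M-V/def2-TZVP//B3LYP-D3(BJ)/def2-SVP in the gas phase. The geometry method gives a reaction energy of -60.9 kcal/mol between the minima at the two ends of the path, in electronic energy at B3LYP-D3(BJ)/def2-SVP in the gas phase. The two sides show a reaction energy of -72.4 kcal/mol between the separate, relaxed molecules of the two sides, in electronic energy at ωB97M-V/def2-TZVP//B3LYP-D3(BJ)/def2-SVP in the gas phase. The blind forecast of -56.0 kcal/mol for the reaction energy in electronic energy between the separate, relaxed molecules of the two sides at ωB97M-V/def2-TZVP//B3LYP-D3(BJ)/def2-SVP in the gas phase came out 16.4 kcal/mol too high.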